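`COC(=O)C[C@]1(C)CC/[C:6](=[O+:9]/[O-:1])[CH2:3]C1`

A: Start at C6. It is a ring carbon, and it carries O9, which in turn carries the end oxygen O1, so O9 bears the formal plus charge and O1 the formal minus charge.

B: And next to C6?

A: C3, a ring methylene that holds H3. The ring is six-membered. The carbon opposite C6 bears a methyl group and a side chain ending in the methyl ester. Here is the reaction as drawn: `COC(=O)C[C@]1(C)CC/[C:6](=[O+:9]/[O-:1])[CH2:3]C1>>COC(=O)C[C@]1(C)CC[C:6]([O:9][OH:1])=[CH:3]C1`

B: Which bonds change?

A: H3-O1 forms and H3-C3 breaks. C3-C6 rises to a double bond, and C6-O9 drops to a single bond.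

A: As drawn, from left to right, this step is a 1,4-shift of a hydrogen from the syn alkyl group of a carbonyl oxide to its end oxygen.

B: How high is the barrier, and how many numbers can carry that name for one saddle point?

A: Take the reference first: unless something else is named, an energy here is an electronic energy at ωB97M-V/def2-TZVP on geometries from B3LYP-D3(BJ)/def2-SVP in the gas phase and a barrier is counted from the minimum at the reactant end of the path. The calculation places the step at a 14.7 kcal/mol barrier at ωB97M-V/def2-TZVP//B3LYP-D3(BJ)/def2-SVP in the gas phase, in electronic energy, above the minimum at the reactant end of the path.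

B: Now go through the kinds of energy, beginning with zero-point energy.

A: That kind gives a 12.1 kcal/mol barrier at ωB97M-V/def2-TZVP//B3LYP-D3(BJ)/def2-SVP in the gas phase, in electronic energy with zero-point energy, above the minimum at the reactant end of the path. Enthalpy comes next, with an 11.7 kcal/mol barrier at ωB97M-V/def2-TZVP//B3LYP-D3(BJ)/def2-SVP in the gas phase, in enthalpy, above the minimum at the reactant end of the path. Free energy brings a 13.0 kcal/mol barrier at ωB97M-V/def2-TZVP//B3LYP-D3(BJ)/def2-SVP in the gas phase, in free energy (harmonic, 1 atm), above the minimum at the reactant end of the path. A change of standard state gives a 13.0 kcal/mol barrier at ωB97M-V/def2-TZVP//B3LYP-D3(BJ)/def2-SVP in the gas phase, in free energy (harmonic, 1 M), above the minimum at the reactant end of the path.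

B: What does the treatment of low modes after Grimme do?

A: It gives each vibration an entropy between that of a harmonic oscillator and that of a free rotor, the softer vibrations lying nearer the rotor, while zero-point energy and enthalpy stay harmonic.

B: What does it give here?

A: The step has a 12.6 kcal/mol barrier at ωB97M-V/def2-TZVP//B3LYP-D3(BJ)/def2-SVP in the gas phase, in free energy (low modes after Grimme, 1 atm), above the minimum at the reactant end of the path. With the other standard state, the step has a 12.6 kcal/mol barrier at ωB97M-V/def2-TZVP//B3LYP-D3(BJ)/def2-SVP in the gas phase, in free energy (low modes after Grimme, 1 M), above the minimum at the reactant end of the path.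

B: Keep the geometries and change the level. What then?

A: On the geometries optimised at B3LYP-D3(BJ)/def2-SVP, the saddle point's and those of the minima on both sides, the barrier in electronic energy above the minimum at the reactant end of the path in the gas phase comes to 14.8 kcal/mol at B3LYP-D3(BJ)/def2-SVP, 16.5 kcal/mol at B3LYP-D3(BJ)/def2-TZVP, 16.3 kcal/mol at M06-2X/6-31G(d), 12.9 kcal/mol at PBE0-D3(BJ)/def2-SVP and 14.7 kcal/mol at ωB97M-V/def2-TZVP.

B: And each one against the level of the geometries?

A: From B3LYP-D3(BJ)/def2-SVP to B3LYP-D3(BJ)/def2-TZVP//B3LYP-D3(BJ)/def2-SVP the barrier, counted from the minimum at the reactant end of the path, rises by 1.7 kcal/mol; both barriers are in electronic energy in the gas phase. From B3LYP-D3(BJ)/def2-SVP to M06-2X/6-31G(d)//B3LYP-D3(BJ)/def2-SVP the barrier, counted from the minimum at the reactant end of the path, rises by 1.5 kcal/mol; both barriers are in electronic energy in the gas phase. From B3LYP-D3(BJ)/def2-SVP to PBE0-D3(BJ)/def2-SVP//B3LYP-D3(BJ)/def2-SVP the barrier, counted from the minimum at the reactant end of the path, falls by 1.9 kcal/mol; both barriers are in electronic energy in the gas phase.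

B: Where does the step lead?

A: The step has a reaction energy of -18.8 kcal/mol at B3LYP-D3(BJ)/def2-SVP in the gas phase, in electronic energy, between the minima at the two ends of the path. It also has a reaction energy of -21.1 kcal/mol at ωB97M-V/def2-TZVP//B3LYP-D3(BJ)/def2-SVP in the gas phase, in electronic energy, between the minima at the two ends of the path.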